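`FC(F)(F)C(F)(F)[CH:10]=[CH2:2].N#Cc1cccc([C:8](=[O:7])[O:9][OH:4])c1>>FC(F)(F)C(F)(F)[C@H:10]1[CH2:2][O:4]1.N#Cc1cccc([C:8]([OH:7])=[O:9])c1`

`CC(=O)O[CH:10]=[CH2:2].N#Cc1cccc([C:8](=[O:7])[O:9][OH:4])c1>>CC(=O)O[C@H:10]1[CH2:2][O:4]1.N#Cc1cccc([C:8]([OH:7])=[O:9])c1`

The pair shown is made of two reactions of a single class: each time, from left to right as drawn, an epoxidation of an alkene by a peracid (the Prilezhaev reaction).

Same in both: the peracid on the left-hand side, a benzene ring bearing a cyano group and C8, with O7 double-bonded to C8, and C8 joined through O9 to O4, which carries H4. Its partner each time is an alkene, with a methylene end C2 double-bonded to C10, and C10 bears one hydrogen and the group that varies. The right-hand side of each reaction holds an epoxide and a carboxylic acid. The epoxide is a three-membered ring of two carbons and one oxygen. O4 is that ring oxygen: C2-O4 and C10-O4 are new bonds, and C2-C10 drops to a single bond. On the acid side, H4-O7 is a new bond, while O4-H4 and O4-O9 are lost. C8-O7 drops to a single bond and O9-C8 rises to a double bond, which makes O7 the hydroxyl oxygen of the acid and O9 its carbonyl oxygen.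

The one change is the group on C10. The pentafluoroethyl member has a pentafluoroethyl group there, attached through a carbon bearing two fluorines. The acetoxy member has an acetoxy group, attached through its ester oxygen. On the left-hand side of each member, the group stands directly on an alkene carbon, next to C2. On the right-hand side it stands directly on a ring carbon of the epoxide, next to C2 and O4. Either way, C10 is an atom whose bonds change.

The same structures, those optimised at B3LYP-D3(BJ)/def2-SVP, are used at both levels; which member has the lower, that is the more negative, reaction energy is said only for differences above 1.0 kcal/mol; for both members the reaction energy is taken between the separate, relaxed molecules of the two sides, right-hand side less left-hand side; only the level changes; the reaction energies stay electronic and in the gas phase.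

The pentafluoroethyl member's reaction energy at M06-2X/def2-TZVP amounts to -52.7 kcal/mol, the acetoxy member's to -54.9 kcal/mol; the difference comes to 2.2 kcal/mol, and the lower value belongs to the acetoxy member.

Taken at ωB97M-V/def2-TZVP, the reaction energy is -49.1 kcal/mol in the pentafluoroethyl member's case and -51.9 kcal/mol in the acetoxy member's; the acetoxy member's reaction energy is the lower of the two, by 2.8 kcal/mol.

The difference, the acetoxy member's reaction energy less the pentafluoroethyl member's, is what a formal exchange would cost or give: the acetoxy member's reaction forwards together with the pentafluoroethyl member's backwards.

From M06-2X/def2-TZVP to ωB97M-V/def2-TZVP, +3.6 kcal/mol is the shift of the pentafluoroethyl member's reaction energy and +3.0 kcal/mol that of the acetoxy member's: the difference goes from -2.2 kcal/mol to -2.8 kcal/mol, a change of 0.6 kcal/mol.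

Within the class (756 counted pairs from 492 reactions), a reaction energy shifts by 3.1 kcal/mol in the median, a difference by 0.2 kcal/mol (sizes only); eight in ten differences change by 0.4 kcal/mol at most; a lower member can be named at M06-2X/def2-TZVP in 420 pairs: at ωB97M-V/def2-TZVP the same member is lower in 391, the other in none, and the call is too close in 29; this pair is one of the pairs counted for the class.

Looking ahead to the next pair of this class, no correction is applied: the difference at M06-2X/def2-TZVP is taken over at ωB97M-V/def2-TZVP, and eight times out of ten that misses by 0.4 kcal/mol or less; of the 420 ranked pairs the ranking survives in 391; for a single reaction energy the median shift is 3.1 kcal/mol: at least twice a difference's 0.2 kcal/mol; the counts compare one setting with the other and give no verdict on either level.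

This pair's own difference changes by 0.6 kcal/mol between the two settings, outside the rule's 0.4 kcal/mol; the ranking is the same both times: the acetoxy member lies lower at M06-2X/def2-TZVP and at ωB97M-V/def2-TZVP.

How often such an estimate holds was counted on some computed cases of the class; for further cases it may hold less often.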